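Seeing `[CH:7]#[N+:2][S-:4].CO[C:1]1=[CH:3]CCC1=O>>CO[C@:1]12C(=O)CC[C@H:3]1[S:4][N:2]=[CH:7]2`, the forecaster thought of a linear three-atom unit adding across the carbon-carbon double bond of a ring ketone. As drawn, from left to right, this step is a 1,3-dipolar cycloaddition of a nitrile sulfide to an alkene. Partner A is `[CH:7]#[N+:2][S-:4]`, which bears N2, S4 and C7, and partner B is `CO[C:1]1=[CH:3]CCC1=O`, which bears C1 and C3. In partner A, C7 is the carbon end and S4 the sulfur end, with N2 between them. In partner B, C1 bears the methoxy group and is joined to the ketone carbon, and C3 is the ring carbon at the other end of the double bond. The drawing demands two new bonds, C7-C1 and S4-C3. The product has a new five-membered ring holding sulfur and nitrogen, fused to the five-membered ketone ring.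

The forecaster reasoned that the methoxy group and the ketone would polarise the double bond. It expected the two new bonds to form to different extents for that reason. It thought of sulfur as a large, soft atom that should form long bonds. The forecaster expected S4-C3 to be the longer contact in absolute terms at the transition state. It expected C7-C1 to stand at a distance typical of forming carbon-carbon bonds in cycloadditions, and it expected S4 to approach C3 at a greater one. For the barrier, the forecaster reasoned that the dipole must bend and that the ring carbons must pyramidalize against the conjugation with the carbonyl. It reasoned that the reactivity of the dipole should offset part of that cost. The forecaster reasoned that a strongly exothermic step should have a transition state with long forming bonds, and it concluded that the saddle point would be central.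

The calculation takes up these points in turn, starting from the geometry. The path runs in one stage, and the saddle point on the way carries a single imaginary frequency of 360i cm-1. C7-C1 makes up 72% of the stretching of the two forming bonds in the imaginary mode, and S4-C3 makes up 28% of the stretching of the two forming bonds in the imaginary mode. The optimised structure has a C7-C1 distance of 2.28 Å at the transition state. The forecast of 2.20 Å for C7-C1 was 0.08 Å too short, which counts as a hit. The sulfur contact stands at an S4-C3 distance of 2.58 Å; the forecast of 2.50 Å for S4-C3 was 0.08 Å too short, which counts as a hit. The two new bonds finish as a C7-C1 distance of 1.52 Å at the product end of the path and an S4-C3 distance of 1.86 Å.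

Distances alone leave open how far each bond has come, and bond orders speak to that question. The bond orders are of Wiberg's kind, in the IAO basis and the charges are IAO charges, at B3LYP-D3(BJ)/def2-SVP. The forming bonds show a C7-C1 bond order of 0.26 at the transition state and an S4-C3 bond order of 0.34. Two bonds of the partners themselves stand at a C7-N2 bond order of 2.20 and a C1-C3 bond order of 1.40. C7-C1 stands at 27% of its change in bond order, and S4-C3 stands at 35% of its change in bond order. The two forming bonds have made 31% of their change in bond order on average, and the structure has a synchronicity of 0.87 at the transition state. The blind forecast that the transition state would be central does not hold: the saddle point is early.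

The charges can be read atom by atom along the path. S4 carries -0.10 e on S4 at the reactant end of the path and then 0.08 e on S4 at the transition state. C7 carries -0.05 e on C7 at the reactant end of the path and then -0.07 e on C7 at the transition state. Over each whole molecule the calculation assigns a net charge of 0.02 e on partner A at the transition state and a net charge of -0.02 e on partner B at the transition state.

The energies come next. The level is ωB97M-V/def2-TZVP//B3LYP-D3(BJ)/def2-SVP in the gas phase and the energies are given in electronic energy, unless something else is named; a barrier is counted from the complex of the two partners. The step as a whole comes with a -37.4 kcal/mol reaction energy in electronic energy between the minima at the two ends of the path at ωB97M-V/def2-TZVP//B3LYP-D3(BJ)/def2-SVP in the gas phase. Reaching the saddle point requires both partners to change shape. The electronic distortion energy of partner A at B3LYP-D3(BJ)/def2-SVP in the gas phase, 18.2 kcal/mol, is larger than that of partner B, 7.9 kcal/mol. Set against that cost stands an electronic interaction energy of -19.6 kcal/mol between the two distorted partners at the transition state at B3LYP-D3(BJ)/def2-SVP in the gas phase. The 18.2 kcal/mol of electronic energy to distort partner A, the 7.9 kcal/mol of electronic energy to distort partner B and the electronic interaction energy of -19.6 kcal/mol between them add up to the barrier of 6.5 kcal/mol in electronic energy above the separated molecules at B3LYP-D3(BJ)/def2-SVP in the gas phase. For the step itself the calculation arrives at a barrier of 17.2 kcal/mol in electronic energy above the complex of the two partners at ωB97M-V/def2-TZVP//B3LYP-D3(BJ)/def2-SVP in the gas phase; the blind forecast of 14.0 kcal/mol for the barrier in electronic energy above the complex of the two partners at ωB97M-V/def2-TZVP//B3LYP-D3(BJ)/def2-SVP in the gas phase was 3.2 kcal/mol too low.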